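`N#CC/[CH:8]=[CH:4]/[CH2:7][B:1](Cl)Cl>>N#CC[C@H:8]([CH:4]=[CH2:7])[B:1](Cl)Cl`

`Cl[B:1](Cl)[CH2:7]/[CH:4]=[CH:8]/c1cccnc1>>Cl[B:1](Cl)[C@H:8](c1cccnc1)[CH:4]=[CH2:7]`

As drawn, from left to right, either reaction is a 1,3-borotropic shift of an allylboron compound.

The single change between the two structures is the group on C8: a cyanomethyl group in the cyanomethyl member, a 3-pyridyl ring in the 3-pyridyl member. In the cyanomethyl member a methylene carbon joins C8 to the cyano group. In the 3-pyridyl member C8 is bonded directly to a carbon of a six-membered ring, and one ring carbon separates that point of attachment from the ring nitrogen. The rest of the two reactants is drawn alike: B1 carries two chlorine atoms and is bonded to the methylene carbon C7, C7 is bonded to C4, and C4 is joined to C8 by a trans double bond. In both reactions B1-C8 forms and B1-C7 breaks, while C7-C4 rises to a double bond and C4-C8 drops to a single bond. The varied group stands on an atom that gains a bond to boron. In each product C8 is a stereocentre carrying hydrogen, B1 with its two chlorine atoms, the varied group and a vinyl group made up of C4 and C7, with C7 as its terminal methylene.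

A gap is called only where it is larger than 1.0 kcal/mol; a barrier means, for both members, the height above the reactant at its lowest located minimum; electronic energy and the gas phase apply to every barrier here; each structure is the one optimised at B3LYP-D3(BJ)/def2-SVP, whatever the level of its energy.

At B3LYP/def2-SVP the calculation gives 27.1 kcal/mol for the cyanomethyl member and 28.7 kcal/mol for the 3-pyridyl member; the gap is 1.6 kcal/mol, and the lower barrier is the cyanomethyl member's.

For the cyanomethyl member the barrier at B3LYP-D3(BJ)/def2-SVP is 24.7 kcal/mol, for the 3-pyridyl member it is 26.1 kcal/mol; the cyanomethyl member's is the lower by 1.4 kcal/mol.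

The change from B3LYP/def2-SVP to B3LYP-D3(BJ)/def2-SVP moves the cyanomethyl member's barrier by -2.4 kcal/mol and the 3-pyridyl member's by -2.6 kcal/mol: the gap (the 3-pyridyl member's barrier less the cyanomethyl member's) goes from +1.6 kcal/mol to +1.4 kcal/mol and so moves by 0.2 kcal/mol.

With 130 pairs of 95 reactions of this class counted, the same change of level moves a barrier by 2.5 kcal/mol in the median and a pair's gap by 0.6 kcal/mol, sizes without sign; eight of ten gaps move by 1.1 kcal/mol or less; where the gap is called at B3LYP/def2-SVP, in 90 pairs, the order holds at B3LYP-D3(BJ)/def2-SVP in 83, turns in none and is too close to call in 7; the count takes in this pair too.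

If a further pair of this class is in question, the gap at B3LYP/def2-SVP stands for the gap at B3LYP-D3(BJ)/def2-SVP, give or take 1.1 kcal/mol in eight cases of ten; the barriers themselves move at least twice as far: 2.5 kcal/mol in the median against 0.6 kcal/mol; these numbers are on the change of level alone, not on how true either level is.

Here the gap moves by 0.2 kcal/mol, which is within the allowance of 1.1 kcal/mol; and the order stands: the lower barrier is the cyanomethyl member's at B3LYP/def2-SVP and at B3LYP-D3(BJ)/def2-SVP.

How often such an estimate holds was counted on some computed cases of the class; for further cases it may hold less often.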